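`CS[C:1]1=[C:6](C)[C@:8]2(Cl)[C:3](=O)[O:7][C@H:2]1[CH:5]=[CH:11]2`

Look at what sits on the atoms of this bicycle before you think about anything else. C8 carries a chlorine atom and is joined to C3, the carbonyl carbon of the bridge. O7 is the ring oxygen of that bridge, and it is joined to C2, a carbon with one hydrogen. C2 stands next to C1, which bears the methylthio group, and C1 is double-bonded to C6, which bears a methyl group. C5 and C11 carry the second double bond of the bicycle, between C2 and C8. The reaction as drawn is `CS[C:1]1=[C:6](C)[C@:8]2(Cl)[C:3](=O)[O:7][C@H:2]1[CH:5]=[CH:11]2>>O=[C:3]=[O:7].CS[c:1]1[cH:2][cH:5][cH:11][c:8](Cl)[c:6]1C`. The step drawn here, read from left to right, is a retro-Diels-Alder loss of carbon dioxide from the bicyclic adduct of a 2-pyrone and an alkyne. Two bonds break, C8-C3 and C2-O7; the bridge leaves as carbon dioxide, and the six carbons C1, C2, C5, C6, C8 and C11 end up in a benzene ring.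

What would you predict from these structures alone? The forecaster reasoned that a benzene ring and carbon dioxide should pay back so much energy that the transition state would come early. It reasoned that stretching C2-O7 should put positive character on C2 and negative charge on the leaving oxygen. The sulfur lone pair was mistakenly thought to stabilise that positive character through the neighbouring double bond; in fact, resonance with that bond could spread the charge only to C6, not to C1 or its sulfur. On that mistaken premise, C8-C3 was expected to resist, because C8 with its chlorine would offer no comparable help. The forecaster concluded that the carbon-oxygen bond would break first and that the carbon-carbon bond would break only behind the transition state. A zwitterionic region should then appear on the path, so the forecaster expected two stages. On the same premise, the forecaster reasoned that the sulfur group should also lower the barrier.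

Turn to the calculation, where energies are given in electronic energy at B3LYP-D3(BJ)/def2-SVP in the gas phase, unless something else is named, and a barrier is counted from the minimum at the reactant end of the path. For the bonds themselves, by bond order is meant the Wiberg bond order in the IAO basis. Take C8-C3 and C2-O7 as your two bonds to watch: at 1% of the stretch of the path in which the bonds change the electronic energy at B3LYP-D3(BJ)/def2-SVP in the gas phase is 3.2 kcal/mol above the minimum at the reactant end of the path, with C8-C3 at 1.60 Å (bond order 0.84), C2-O7 at 1.56 Å (0.83).

Where does the transition state lie? The transition state comes at 35% of the stretch of the path in which the bonds change. How far have the two breaking bonds come there? The blind forecast that the transition state would be early does not hold: the two breaking bonds have made 40% of their change in bond order at the transition state, on average: by that measure (under 40% early, over 60% late) it is central; where it lies on the way, in per cent of the stretch, is another measure.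

How high is the climb to that point? The calculation gives a barrier in electronic energy above the minimum at the reactant end of the path at ωB97M-V/def2-TZVP//B3LYP-D3(BJ)/def2-SVP in the gas phase that comes to 18.9 kcal/mol. Beside that stands a barrier in electronic energy above the minimum at the reactant end of the path at B3LYP-D3(BJ)/def2-SVP in the gas phase that comes to 14.2 kcal/mol. The blind forecast of 26.0 kcal/mol for the barrier in electronic energy above the minimum at the reactant end of the path at B3LYP-D3(BJ)/def2-SVP in the gas phase was 11.8 kcal/mol too high.

Do the two bonds change together or one after the other? The blind forecast that C2-O7 would change before C8-C3 along the path has the numbers leaning in its favour: later on the path they put C2-O7 ahead, though not by enough on every measure for a firm call. As for the profile, the forecast that the path would run in two stages does not hold: the path runs in one stage.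

Then watch C8-C3 and C2-O7 once more: at 73% of the stretch of the path in which the bonds change the electronic energy at B3LYP-D3(BJ)/def2-SVP in the gas phase is 5.7 kcal/mol below the minimum at the reactant end of the path, with C8-C3 at 2.17 Å (bond order 0.18), C2-O7 at 2.16 Å (0.09). At 73% of that stretch the path is not yet at its end: the energy there lies 50.4 kcal/mol above the minimum at the product end of the path. The step has a -56.1 kcal/mol reaction energy in electronic energy between the minima at the two ends of the path at B3LYP-D3(BJ)/def2-SVP in the gas phase.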